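`CO[c:4]1o[cH:9][cH:7][cH:1]1.FC[CH:6]=[O:3]`

Let us begin with what is drawn on the board. The furan ring carries a methoxy group on C4, and the ring oxygen joins C4 to C9, which bears only a hydrogen. The aldehyde has its fluoromethyl group on the carbonyl carbon C6, right next to O3. Written out with its labels, the step is `CO[c:4]1o[cH:9][cH:7][cH:1]1.FC[CH:6]=[O:3]>>CO[C@:4]12O[C@H:9]([CH:7]=[CH:1]1)[O:3][C@@H:6]2CF`. As drawn, from left to right, this step is a hetero-Diels-Alder reaction of a diene with a heterodienophile. Two bonds form, C4-C6 and C9-O3. C6-O3 drops to a single bond, and C1-C7 rises to a double bond. At the transition state the reacting atoms form a ring of six atoms, and the arrangement is endo.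

What can we foresee from this drawing alone? The forecaster reasoned that the methoxy group would make the ring electron-rich. It reasoned that the fluoromethyl group should make the carbonyl more electrophilic and should lower the barrier. The forecaster expected a barrier below that of furan with a simple alkene because the pairing of donor and acceptor should be strong. For the overall energy, the forecaster expected the furan to pay for the ring stability that it gives up. It reasoned that two new sigma bonds would replace two pi bonds. It thought that the strong carbon-oxygen pi bond would give back little. It expected the two oxygens on C4 to stabilise the product. The forecaster concluded that the reaction should be modestly exothermic.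

Now we need numbers. What follows is electronic energy at ωB97M-V/def2-TZVP on geometries from B3LYP-D3(BJ)/def2-SVP in the gas phase, with each barrier counted from the separated molecules, wherever nothing else is named. For our saddle point the calculation arrives at a barrier that comes to 22.0 kcal/mol in electronic energy above the separated molecules at ωB97M-V/def2-TZVP//B3LYP-D3(BJ)/def2-SVP in the gas phase. As for the climb, the blind forecast of 21.0 kcal/mol for the barrier in electronic energy above the separated molecules at ωB97M-V/def2-TZVP//B3LYP-D3(BJ)/def2-SVP in the gas phase was 1.0 kcal/mol too low, which counts as a hit.

But where do we start counting? The two partners can also sit together in a complex at the reactant end of the path. From that complex the same saddle point has a barrier that comes to 26.3 kcal/mol in electronic energy above the complex of the two partners at ωB97M-V/def2-TZVP//B3LYP-D3(BJ)/def2-SVP in the gas phase. Let us step back for a moment to the level that made the geometries. Counted from the complex of the two partners the barrier in electronic energy at B3LYP-D3(BJ)/def2-SVP in the gas phase is 7.2 kcal/mol higher than counted from the separated molecules. Keep basis-set superposition in mind: with a double-zeta basis, partners that sit close use each other's basis functions, so the complex and the saddle point both come out a few kcal/mol too low relative to the separated molecules.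

Next we keep the structures fixed and change only the level. One set of structures, the saddle point and the minima on both sides as optimised at B3LYP-D3(BJ)/def2-SVP, gives a barrier in electronic energy above the separated molecules in the gas phase of 18.7 kcal/mol at B3LYP-D3(BJ)/def2-SVP, 23.0 kcal/mol at M06-2X/def2-TZVP, 19.6 kcal/mol at PBE0-D3(BJ)/def2-TZVP, 25.3 kcal/mol at ωB97X-D/def2-TZVP and 22.0 kcal/mol at ωB97M-V/def2-TZVP. We can now take each entry in turn against the geometry's own level. Going from B3LYP-D3(BJ)/def2-SVP to PBE0-D3(BJ)/def2-TZVP//B3LYP-D3(BJ)/def2-SVP, in electronic energy in the gas phase, moves the barrier, counted from the separated molecules, by 0.9 kcal/mol: the two values count as about the same. Next on the board, going from B3LYP-D3(BJ)/def2-SVP to M06-2X/def2-TZVP//B3LYP-D3(BJ)/def2-SVP, in electronic energy in the gas phase, raises the barrier, counted from the separated molecules, by 4.3 kcal/mol. And for the remaining entry, going from B3LYP-D3(BJ)/def2-SVP to ωB97X-D/def2-TZVP//B3LYP-D3(BJ)/def2-SVP, in electronic energy in the gas phase, raises the barrier, counted from the separated molecules, by 6.6 kcal/mol.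

Where does the step lead? The path ends with a reaction energy that comes to 2.1 kcal/mol in electronic energy between the minima at the two ends of the path at ωB97M-V/def2-TZVP//B3LYP-D3(BJ)/def2-SVP in the gas phase. The geometry's own level has a reaction energy that comes to 8.4 kcal/mol in electronic energy between the minima at the two ends of the path at B3LYP-D3(BJ)/def2-SVP in the gas phase. The separated partners give a reaction energy that comes to -2.8 kcal/mol in electronic energy between the separate, relaxed molecules of the two sides at ωB97M-V/def2-TZVP//B3LYP-D3(BJ)/def2-SVP in the gas phase. The blind forecast of -6.0 kcal/mol for the reaction energy in electronic energy between the separate, relaxed molecules of the two sides at ωB97M-V/def2-TZVP//B3LYP-D3(BJ)/def2-SVP in the gas phase was 3.2 kcal/mol too low.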